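Note to self on one step of a single molecule: `[H]/[N:7]=[N:4]/[CH:1](C)[CH:3]=O>>C/[CH:1]=[N:4]/[NH:7][CH:3]=O`. On the left, C1 carries a methyl group and one hydrogen, and its two remaining bonds go to reacting neighbours: C3, the carbon of a formyl group, and N4. C3 bears its own hydrogen and a double bond to oxygen. N4 has a double bond to N7 and carries no hydrogen. N7 ends the chain and bears one hydrogen. So the reactant is a diazene with a terminal hydrogen, attached at a carbon that also holds an aldehyde group, and the methyl group is the remaining branch at C1. Every atom is drawn with no formal charge, on both sides of the arrow. Steps of two public data sets, computed anew, with the same pattern of forming, breaking and order-changing bonds between the same elements make up its class. Now the change itself, read from the two drawings. One bond breaks and one forms, and both involve C3. C1-C3 breaks, which detaches the formyl group from C1. C3-N7 forms, which attaches that formyl group to the terminal nitrogen. C1-N4 rises to a double bond. N4-N7 drops to a single bond. The oxygen on C3 and the methyl group on C1 stay where they are drawn, and the atom count is the same on both sides, so this is an isomerisation. At the saddle point the reacting atoms C1, N4, N7 and C3 form a ring of four atoms. The product, `C/[CH:1]=[N:4]/[NH:7][CH:3]=O`, is a hydrazone: C1 now bears a double bond to nitrogen, and N7 now bears a formyl group beside its hydrogen. On geometries from B3LYP-D3(BJ)/def2-SVP throughout: electronic energies in the gas phase, with barriers from the minimum at the reactant end of the path. At M06-2X/def2-TZVP this step's barrier is 56.6 kcal/mol, at ωB97M-V/def2-TZVP 56.0 kcal/mol: a move by -0.6 kcal/mol. That move has a median of -0.2 kcal/mol in its class (30 steps computed alike) and runs from -0.7 kcal/mol to +0.5 kcal/mol in eight of ten: this step lies inside that span. A small median move, -0.2 kcal/mol: what counts on a next step of this class computed alike is the allowance, 0.7 kcal/mol around the barrier at M06-2X/def2-TZVP with the median added: it held in eight of ten or more of these steps. For this step too the sum came within the allowance: 56.4 kcal/mol, 0.4 kcal/mol from its barrier at ωB97M-V/def2-TZVP; without the median added the miss is 0.6 kcal/mol; this step is itself among the 30 steps counted.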